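In `Br[C:3]#[N+:5][O-:7].CN(C)C(=O)[C:6]#[N:8]>>CN(C)C(=O)[c:6]1[o:7][n:5][c:3](Br)[n:8]1` the bonds to be made are C3-N8 and O7-C6. As drawn, from left to right, this step is a 1,3-dipolar cycloaddition of a nitrile oxide to a cyano group. What are you looking at on the left? The nitrile oxide `[O-:7][N+:5]#[C:3]Br` is a chain of C3, N5 and O7, with a triple bond C3-N5 and a single bond N5-O7; N5 carries a positive formal charge and O7 a negative one. The second molecule, `CN(C)C(=O)[C:6]#[N:8]`, has its cyano group, the triple bond N8-C6, attached through C6 to the carbonyl carbon of a dimethylamide group. And on the right? One molecule, `CN(C)C(=O)[c:6]1[n:8][c:3](Br)[n:5][o:7]1`, with a ring of five atoms in the order C6, O7, N5, C3, N8, and the formal charges of N5 and O7 are gone from the drawing. Which bonds are gone? None is lost outright: C3-N5 and N8-C6 are drawn triple on the left and stand as ring bonds on the right. What sits at the atoms that meet? C3 bears the bromine, and the new bond C3-N8 joins that carbon to the nitrogen of the cyano group. C6 bears the dimethylamide group, and the new bond O7-C6 joins that carbon to the oxygen of the nitrile oxide.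
A single level serves throughout, B3LYP-D3(BJ)/def2-SVP in the gas phase, for geometries and harmonic frequencies too; both reaction energies are taken between the separate, relaxed molecules of the two sides, the reactant side's energy being taken off the product side's; in this class two molecules become one. This step's reaction energy: -58.4 kcal/mol in electronic energy, -54.6 kcal/mol with zero-point energy; the correction is +3.8 kcal/mol. Every vibration keeps some energy even at absolute zero, its zero-point energy; one molecule made from two has more vibrations than the two had together. Over 22,029 computed steps of every class in which two molecules become one (up to 28 non-hydrogen atoms), around a median of +4.5 kcal/mol, four in five of the corrections lie from +3.4 kcal/mol to +5.6 kcal/mol; for a step whose class is not counted, that gives: electronic reaction energy plus 4.5 kcal/mol, margin 1.1 kcal/mol. That count is mostly of cycloadditions, though, and a whole class of any kind can lie outside its margin. Set apart as this class, 66 counted steps show a median correction of +4.1 kcal/mol, with +3.7 kcal/mol to +5.3 kcal/mol for four in five; the step told here stands inside that range. The reaction energy with zero-point energy of a further step of this class is estimated by its electronic reaction energy plus 4.1 kcal/mol, the margin being 1.2 kcal/mol, as far as that range reaches from the median; such a margin covers the correction alone and says nothing of how accurate either reaction energy is. For this step the count of molecules alone leads to -53.9 kcal/mol, the calculation to -54.6 kcal/mol: a gap of 0.7 kcal/mol, inside the count's margin of 1.1 kcal/mol. The class's rule yields -58.4 kcal/mol plus 4.1 kcal/mol, that is -54.3 kcal/mol, and leaves 0.3 kcal/mol to the computed -54.6 kcal/mol: inside the class's margin of 1.2 kcal/mol; the nearer estimate is the class's.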